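The question is what number stands for the barrier of the step below, once the kind of energy and the level of theory are named. The step is drawn as `CCOC(=O)/[C:3]([CH:6]=[CH2:1])=[CH:9]/[C:2](C)=[C:8]=O>>CCOC(=O)[C:3]1=[CH:6][CH2:1][C:8](=O)[C:2](C)=[CH:9]1`. C8 is the ketene carbon: it carries the oxygen and is bonded to C2, which bears a methyl group. C2 is joined to C9, and C9 is double-bonded to C3. C3 carries the ester group and a vinyl group, made of C6 and its methylene end C1. The drawn product holds a ring of six carbon atoms. C8-C1 forms, and this new bond joins the ketene carbon to the methylene end. In the drawn structures, C6-C1 drops to a single bond, C9-C3 drops to a single bond and C8-C2 drops to a single bond. C2-C9 rises to a double bond and C3-C6 rises to a double bond.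

The step drawn here, read from left to right, is a six-electron ring closure of a dienylketene to a cyclohexa-2,4-dienone.

How high is the saddle point above the open chain? What happens to that number from one kind of energy to the next? What happens to it when the geometries stay and the electronic method changes?

For all that comes below, the level is ωB97M-V/def2-TZVP//B3LYP-D3(BJ)/def2-SVP in the gas phase and the energies are given in electronic energy, unless something else is named; a barrier is counted from the minimum at the reactant end of the path. The calculation finds a barrier in electronic energy above the minimum at the reactant end of the path at ωB97M-V/def2-TZVP//B3LYP-D3(BJ)/def2-SVP in the gas phase that comes to 8.5 kcal/mol.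

Zero-point energy is the vibrational energy that a molecule retains even in its lowest vibrational state. With that term included, the step shows a barrier in electronic energy with zero-point energy above the minimum at the reactant end of the path at ωB97M-V/def2-TZVP//B3LYP-D3(BJ)/def2-SVP in the gas phase that comes to 8.1 kcal/mol. Going from electronic energy to electronic energy with zero-point energy at B3LYP-D3(BJ)/def2-SVP in the gas phase moves the barrier, counted from the minimum at the reactant end of the path, by 0.4 kcal/mol, which counts as about the same. Enthalpy comes next, with a barrier in enthalpy above the minimum at the reactant end of the path at ωB97M-V/def2-TZVP//B3LYP-D3(BJ)/def2-SVP in the gas phase that comes to 7.5 kcal/mol. Going from electronic energy to enthalpy at B3LYP-D3(BJ)/def2-SVP in the gas phase moves the barrier, counted from the minimum at the reactant end of the path, by 1.0 kcal/mol, which counts as about the same.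

Free energy follows, and the harmonic treatment gives a barrier in free energy (harmonic, 1 atm) above the minimum at the reactant end of the path at ωB97M-V/def2-TZVP//B3LYP-D3(BJ)/def2-SVP in the gas phase that comes to 8.9 kcal/mol. Going from electronic energy to free energy (harmonic, 1 atm) at B3LYP-D3(BJ)/def2-SVP in the gas phase moves the barrier, counted from the minimum at the reactant end of the path, by 0.4 kcal/mol, which counts as about the same. Treating the low modes separately gives a barrier in free energy (low modes after Grimme, 1 atm) above the minimum at the reactant end of the path at ωB97M-V/def2-TZVP//B3LYP-D3(BJ)/def2-SVP in the gas phase that comes to 8.8 kcal/mol. The standard state is the last item on this side. The harmonic treatment now gives a barrier in free energy (harmonic, 1 M) above the minimum at the reactant end of the path at ωB97M-V/def2-TZVP//B3LYP-D3(BJ)/def2-SVP in the gas phase that comes to 8.9 kcal/mol. The treatment of low modes gives a barrier in free energy (low modes after Grimme, 1 M) above the minimum at the reactant end of the path at ωB97M-V/def2-TZVP//B3LYP-D3(BJ)/def2-SVP in the gas phase that comes to 8.8 kcal/mol.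

Now the electronic method changes. With the saddle point and the minima on both sides kept as optimised at B3LYP-D3(BJ)/def2-SVP, the barrier in electronic energy above the minimum at the reactant end of the path in the gas phase comes to 5.2 kcal/mol at B3LYP-D3(BJ)/def2-SVP, 6.0 kcal/mol at B3LYP-D3(BJ)/def2-TZVP, 4.9 kcal/mol at PBE0-D3(BJ)/def2-TZVP, 8.7 kcal/mol at ωB97X-D/def2-TZVP and 8.5 kcal/mol at ωB97M-V/def2-TZVP. Three comparisons with the level of the geometries remain. To begin with, in electronic energy in the gas phase, the change from B3LYP-D3(BJ)/def2-SVP to B3LYP-D3(BJ)/def2-TZVP//B3LYP-D3(BJ)/def2-SVP moves the barrier, counted from the minimum at the reactant end of the path, by 0.8 kcal/mol, which counts as about the same. Next, in electronic energy in the gas phase, the change from B3LYP-D3(BJ)/def2-SVP to PBE0-D3(BJ)/def2-TZVP//B3LYP-D3(BJ)/def2-SVP moves the barrier, counted from the minimum at the reactant end of the path, by 0.3 kcal/mol, which counts as about the same. Finally, in electronic energy in the gas phase, the change from B3LYP-D3(BJ)/def2-SVP to ωB97X-D/def2-TZVP//B3LYP-D3(BJ)/def2-SVP raises the barrier, counted from the minimum at the reactant end of the path, by 3.5 kcal/mol.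

The step ends in the ring. It shows a reaction energy of -32.5 kcal/mol in electronic energy between the minima at the two ends of the path at B3LYP-D3(BJ)/def2-SVP in the gas phase. It also shows a reaction energy of -33.0 kcal/mol in electronic energy between the minima at the two ends of the path at ωB97M-V/def2-TZVP//B3LYP-D3(BJ)/def2-SVP in the gas phase.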